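The reactant end of the path holds a five-membered ring, `CCO[C:10]1=[C:4](C)[N:3](c2ccccc2)[C:5](=[O:6])[C:2]1=[O:8]`, built from N3, C4, C10, C2 and C5. N3 carries the phenyl group, C4 the methyl group and C10 the ethoxy group, and a double bond joins C4 and C10. C2 and C5 are neighbouring ring carbons, each a carbonyl carbon: O8 is bonded to C2 and O6 to C5. The step as drawn is `CCO[C:10]1=[C:4](C)[N:3](c2ccccc2)[C:5](=[O:6])[C:2]1=[O:8]>>CCO[C:10](/[C:4](C)=[N:3]/c1ccccc1)=[C:2]=[O:8].[C-:5]#[O+:6]`. As drawn, from left to right, this step is a loss of carbon monoxide from a pyrrole-2,3-dione to an imidoylketene.

The drawing names two bonds that break, N3-C5 and C5-C2, and both of them end at C5. With both gone, C5 leaves with O6 as carbon monoxide, `[C-]#[O+]`, and the five-membered ring is open. The remaining atoms make up the chain of `CCO[C:10](=[C:2]=[O:8])/[C:4](C)=[N:3]/c1ccccc1`. There, N3-C4 rises to a double bond, C10-C4 drops to a single bond and C2-C10 rises to a double bond, so that C2 ends up doubly bonded to both C10 and O8; in the departing carbon monoxide, C5-O6 rises to a triple bond. The phenyl group stays on N3, the methyl group on C4 and the ethoxy group on C10. The sequence C2, C10, C4, N3 stays connected on both sides of the drawing. What the drawing leaves open is the energy of the path and the place of its transition state.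

What follows is electronic energy at B3LYP-D3(BJ)/def2-SVP in the gas phase wherever nothing else is named, with each barrier counted from the minimum at the reactant end of the path. Throughout, the charges are IAO charges and the bond orders are of Wiberg's kind, in the IAO basis. The atom to look at is C5, with its ring neighbours N3 and C2. At 24% of the stretch of the path in which the bonds change the electronic energy at B3LYP-D3(BJ)/def2-SVP in the gas phase is 28.2 kcal/mol above the minimum at the reactant end of the path, with N3-C5 at 1.66 Å (bond order 0.79), C5-C2 at 1.84 Å (0.68). Along the path the bonds change in one stage.

Where does the transition state lie? The transition state comes at 66% of the stretch of the path in which the bonds change, and judged by how far the bond changes have come, the transition state is late. How high is the barrier? The calculation finds a 48.1 kcal/mol barrier in electronic energy above the minimum at the reactant end of the path at B3LYP-D3(BJ)/def2-SVP in the gas phase. Beside it stands a 45.0 kcal/mol barrier in electronic energy above the minimum at the reactant end of the path at ωB97M-V/def2-TZVP//B3LYP-D3(BJ)/def2-SVP in the gas phase. How long are N3-C5 and C5-C2 at the transition state? At 66% of the stretch of the path in which the bonds change the electronic energy at B3LYP-D3(BJ)/def2-SVP in the gas phase is 48.1 kcal/mol above the minimum at the reactant end of the path, with N3-C5 at 2.24 Å (bond order 0.22), C5-C2 at 2.36 Å (0.18). The next point to read concerns the same atoms, N3, C5 and C2. At 75% of that stretch the energy is 47.8 kcal/mol, with N3-C5 at 2.35 Å (bond order 0.16), C5-C2 at 2.50 Å (0.11). At 75% of that stretch the path is not yet at its end: the energy there lies 6.7 kcal/mol above the minimum at the product end of the path. The step carries a reaction energy of 41.1 kcal/mol in electronic energy between the minima at the two ends of the path at B3LYP-D3(BJ)/def2-SVP in the gas phase. This step's reaction energy is better taken from ωB97M-V/def2-TZVP, which on the same geometries gives +32.4 kcal/mol.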